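The difluoromethyl member: `[Cl:2][C:1][Cl:6].FC(F)C[C:5]#[CH:3]>>FC(F)C[C:5]1=[CH:3][C:1]1([Cl:2])[Cl:6]`. The tert-butoxy member: `[Cl:2][C:1][Cl:6].CC(C)(C)OC[C:5]#[CH:3]>>CC(C)(C)OC[C:5]1=[CH:3][C:1]1([Cl:2])[Cl:6]`.

The two reactions shown share their class: either one, taken from left to right as drawn, is an addition of a singlet carbene to an alkyne (a cyclopropene forms).

Same in both reactions: the left-hand side holds two molecules, and one of them is the carbene, C1 carrying Cl2 and Cl6. The other is a terminal alkyne, with C3 at its end bearing a hydrogen and C5 as its inner carbon, bonded to a methylene. The right-hand side holds one molecule, a cyclopropene with a three-membered ring. Its ring atoms are C1, C3 and C5, and the two chlorines Cl2 and Cl6 both stand on C1. The right-hand side has two bonds that the left-hand side has not: C1-C3 and C1-C5. C3-C5 is drawn triple on the left-hand side and double on the right-hand side, so no bond between labelled atoms is gone. Now the one changed group, which hangs on that methylene. In the difluoromethyl member it is a difluoromethyl group, joined through its carbon; in the tert-butoxy member it is a tert-butoxy group, joined through its oxygen. On both sides of each reaction the methylene stands between the group and C5, so the group is on none of the atoms whose bonds change and next to none of them. On the right-hand side it lies outside the ring.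

The structures of reactants and products were optimised once, at B3LYP-D3(BJ)/def2-SVP, and their harmonic frequencies come from that level too; the reaction energies compared come from the single level B3LYP-D3(BJ)/def2-SVP, for the gas phase; for both members the reaction energy is taken between the separate, relaxed molecules of the two sides, right-hand side less left-hand side; two reaction energies within 1.0 kcal/mol of each other are too close to call; otherwise the more negative one is named as the lower; free energy is meant at 298.15 K, with each molecule as an ideal gas at 1 atm; two molecules end as one in both reactions: translation and rotation are given up for vibration, a loss of entropy that the free energy counts and the electronic energy does not.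

The reaction energies in electronic energy are -71.7 kcal/mol (the difluoromethyl member) and -73.9 kcal/mol (the tert-butoxy member); the difference comes to 2.2 kcal/mol, and the lower value belongs to the tert-butoxy member.

In free energy the difluoromethyl member shows a reaction energy of -56.3 kcal/mol, the tert-butoxy member one of -58.0 kcal/mol; the tert-butoxy member's reaction energy is the lower of the two, by 1.7 kcal/mol.

The tert-butoxy member's reaction energy less the difluoromethyl member's equals the energy of an exchange on paper, in which the tert-butoxy member's reaction runs forwards and the difluoromethyl member's backwards.

The shifts from electronic energy to free energy are +15.4 kcal/mol (the difluoromethyl member) and +15.9 kcal/mol (the tert-butoxy member); the difference reads -2.2 kcal/mol in electronic energy and -1.7 kcal/mol in free energy and so changes by 0.5 kcal/mol.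

The count for this class covers 249 pairs built from 147 reactions: a reaction energy shifts by 15.8 kcal/mol in the median, a difference by 0.4 kcal/mol (sizes only); eight in ten differences change by 0.8 kcal/mol at most; of 101 pairs with a lower member in electronic energy, that member is still the lower in free energy in 63, the other one in none, and the call is too close in 38; this pair is one of the pairs counted for the class.

Given a further pair from this class, the difference in free energy can be put equal to the one in electronic energy, a rule that is off by 0.8 kcal/mol or less eight times out of ten; of the 101 ranked pairs the ranking survives in 63; one reaction energy alone shifts by 15.8 kcal/mol in the median, at least double the 0.4 kcal/mol of a difference; the 0.8 kcal/mol reflects how the differences scatter, not how accurate the harmonic treatment is.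

This pair's own difference changes by 0.5 kcal/mol between the two settings, within the rule's 0.8 kcal/mol; the tert-butoxy member stays the lower member, in electronic energy and in free energy.

How often such an estimate holds was counted on some computed cases of the class; for further cases it may hold less often.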